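How high is the barrier when two aromatic rings joined by a single bond must go through one plane, and which of two such molecules asks for more energy? The drawings come first. Take molecule A, `[S:4]([c:3]1nc[cH:2][n:9]1-[c:5]1[cH:1]cc(Cl)c[c:8]1[Cl:7])c1c(cc(c(n1)C#N)C)C(=O)O`: a five-membered ring with two nitrogens is joined through N9-C5 to a benzene ring carrying two chlorines, and the sulfur on the five-membered ring leads on to a pyridine ring with a methyl group, a nitrile and a carboxylic acid. Beside it stands molecule B, `OCCC[c:11]1nn[c:15]([n:14]1-[c:17]1[c:12](Cl)cc(Cl)c[cH:18]1)[S:13]C(N)=O`: a five-membered ring with three nitrogens is joined through N14-C17 to a benzene ring, again with two chlorines, while its sulfur carries a carbamoyl group and a chain of three carbons ending in a hydroxyl group hangs from C11.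

Each shows a rotation around the bond that joins two aromatic rings, by way of the flat form. At the moving part the two drawings are alike in plan: a ring nitrogen is bonded to a benzene carbon, each of these is flanked by two ring atoms, and the flanking atoms with their substituents must slip past one another. Both energies and geometries were obtained with OrbMol v2, a neural network potential. The flanking atoms are read first. Around N9-C5 of molecule A, C8 bears a chlorine, C1 bears a hydrogen, C3 bears a sulfur substituent and C2 bears a hydrogen. Next to the axis of molecule B, C11 bears a methylene carbon, C15 bears a sulfur substituent, C18 bears a hydrogen and C12 bears a chlorine. Set side by side, the two lists carry the same kinds of substituent at three positions and part ways at one, C2 against C11.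

The passage pairs these positions off. Going through the plane brings C3 of molecule A past C1 and C2 past C8. In the flat form of molecule B C15 lines up with C18, and C11 with C12. On the edge that carries the chlorine, then, the partner is a ring hydrogen in molecule A and a methylene carbon in molecule B.

The geometry of molecule A follows. The twist about N9-C5 of molecule A reads 2° in the transition structure, against about 70° in the form it leaves and about 60° in the form it reaches. The dihedral angle C3-N9-C5-C8 of molecule A measures 180° at the transition state. Where C3 of molecule A passes C1, S4···H1 closes to 2.31 Å at the saddle point. On the edge where C2 of molecule A faces C8, the closest contact at the saddle point is H2···Cl7 at 2.27 Å. N9-C5 of molecule A goes from 1.42 Å in the form it leaves to 1.43 Å in the transition state and to 1.42 Å in the form it reaches. At the saddle point the angle C3-N9-C5 of molecule A comes to 130°; it is 127° in the form it leaves and 127° in the form it reaches. Molecule B goes through the same kind of point. The angle between the two ring planes of molecule B is about 85° in the form it leaves, 3° at the saddle point and about 80° in the form it reaches. At the saddle point, where C15 of molecule B meets C18, S13···H18 is down to 2.12 Å.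

All these structures rest on one level of description. The potential imitates ωB97M-V with def2-TZVPD. The energies follow on that footing. Gas-phase electronic energy is meant, counted from the starting form. Crossing the plane costs a 15.1 kcal/mol barrier for molecule A, set against a barrier of 32.0 kcal/mol for molecule B. One starting conformer of each molecule was followed. The two ends of each path are then compared. End minus start of molecule A comes to 0.9 kcal/mol, and the two count as level. End minus start of molecule B is 0.0 kcal/mol, too little to call one the lower. Each molecule has a single computed transition state here, and others may exist. Between the two molecules the comparison reads directly. The barrier of molecule B is 16.9 kcal/mol higher than that of molecule A. One caution attaches to that figure. These molecules differ in more than the groups next to the axis.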